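I begin with the drawing: `c1c(NC(Nc2c(OC[CH:8]=[CH2:7])[c:5]cc(C#N)c2)=O)cc(cc1)F>>Fc1cccc(c1)NC(=O)Nc1c2OC[C@H:8]([CH2:7])[c:5]2cc(C#N)c1`. C5 is the radical centre, a ring carbon that carries no hydrogen. The ring carbon next to it bears the ether oxygen. That oxygen carries the allyl group, with C8 as the inner alkene carbon and C7 as the terminal one. The urea arm stands on the next ring carbon beyond the oxygen-bearing one. The cyano group sits meta to C5. I commit to the bond changes now. C8-C5 forms. C7-C8 becomes single. In kind, the step is an attack of an aryl radical on an allyl group that makes a five-membered ring.

What should this cost? The forecaster thought the aryl radical should be among the most reactive carbon radicals. It reasoned that addition to the alkene should release a lot of energy. It expected an early transition state. The forecaster judged that the main cost should be turning the allyl chain toward the radical and bending the tether. The forecaster expected the forming bond to be long. It reasoned that the tether should pull the atoms a little closer than in an open addition.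

I turn to the geometry of the forming bond. The computation finds C8-C5 at 2.31 Å at the transition state. The forecast of 2.28 Å for C8-C5 proved 0.03 Å too short. For the alkene bond I have C7-C8 of length 1.32 Å at the reactant end and C7-C8 at 1.35 Å in the transition structure. Next come C8-C5 at 1.52 Å at the path's end and C7-C8 at 1.49 Å at the product end of the path.

Now I need energies. Counting starts at the starting minimum, with gas-phase electronic energy. Behind both geometries and energies stands OrbMol v2 (a neural network potential). How high is the climb? I find a 4.2 kcal/mol barrier. The blind forecast of 5.5 kcal/mol for the barrier turned out 1.3 kcal/mol too high. Where does the step land? I get a -33.1 kcal/mol reaction energy from the first minimum to the last. The path was followed from one starting conformer. The potential imitates ωB97M-V/def2-TZVPD.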